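What sits on the reacting atoms of this step, and which bonds change?

Take the drawing, `C=C/[CH:9]=[N+:3](/C)[O-:8].C[CH:4]=[S:5]>>C=C[C@H:9]1[N:3](C)[O:8][C@H:4](C)[S:5]1`: C9 carries a vinyl group and one hydrogen, N3 a methyl group, and C4 a methyl group and one hydrogen. The step drawn here, read from left to right, is a 1,3-dipolar cycloaddition of a nitrone to a thiocarbonyl group.

The nitrone has C9 double-bonded to N3, which bears a formal positive charge, and O8 attached to N3 with a formal negative charge. Its partner, the thiocarbonyl compound, has C4 double-bonded to S5. The product is a five-membered ring of C9, N3, O8, C4 and S5, with no formal charges. Two bonds form, C9-S5 and O8-C4. C9-N3 drops to a single bond, and S5-C4 drops to a single bond. In the product, C9 and C4 are each bonded to two ring heteroatoms and are stereocentres as drawn.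

Only the level of the energy changes: the geometries are those of B3LYP-D3(BJ)/def2-SVP; electronic energies in the gas phase are used throughout; reaction energies are differences between the separate, relaxed molecules of the two sides. This step's reaction energy reads -13.6 kcal/mol at B3LYP/def2-SVP and -21.7 kcal/mol at B3LYP-D3(BJ)/def2-SVP: a shift of -8.1 kcal/mol. Over 40 counted steps of this class, shifts run from -9.8 kcal/mol to -6.5 kcal/mol in eight cases of ten, with a median of -7.9 kcal/mol; among those counted, this step lies inside that span. With a further step of this class in hand, the estimate of the reaction energy at B3LYP-D3(BJ)/def2-SVP is the value at B3LYP/def2-SVP less 7.9 kcal/mol, allowing 1.9 kcal/mol, that span's farthest reach from its median; the margin tells how well the one level can stand in for the other in this class, not how accurate either is. For this step the rule yields -13.6 kcal/mol less 7.9 kcal/mol, that is -21.5 kcal/mol, where B3LYP-D3(BJ)/def2-SVP gives -21.7 kcal/mol; 0.2 kcal/mol apart, inside the margin.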